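On seeing `O=[C:2]1[CH2:8][CH:1]=[C:5](c2ncco2)[C@H:4](c2ccccc2)[O:6]1>>O=[C:2]=[O:6].c1ccc(/[CH:4]=[C:5](\c2ncco2)[CH:1]=[CH2:8])cc1`, the forecaster thought first of the phenyl group on C4. The forecaster reasoned that stretching C4-O6 would build benzylic positive character at C4. It reasoned that the phenyl group and the neighbouring C5, with its oxazole ring, could spread that character, but it was mistaken about C5 and the oxazole ring, since allyl resonance carries the charge to C1 instead. The oxygen end would take up negative character, held by the carbonyl group.

The step drawn here, read from left to right, is a retro-hetero-Diels-Alder loss of carbon dioxide from a 3,6-dihydro-2-pyranone to a diene.

What can be read off the drawing before anything else? The reactant is a six-membered ring with a carbonyl group, a ring oxygen and one carbon-carbon double bond. Its ring runs from O6 through C2, C8, C1, C5 and C4 back to O6. C4 bears the phenyl group and C5 bears the oxazole ring. Two bonds must break, C8-C2 and C4-O6. C8-C1 and C5-C4 each rise to a double bond, and C1-C5 drops to a single bond. O6-C2 rises to a double bond in the carbon dioxide that leaves.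

Three things have to be known about this step: how far the two breaking bonds stretch, where the transition state lies on the path, and what the barrier comes to.

On the stretching, the forecaster expected C4-O6 to be clearly the longer of the two at the transition state. C8-C2 should be stretched too, but it should stretch less far. On the position, the forecaster judged the reaction roughly thermoneutral in electronic energy. It reasoned that the gain of conjugation and a very stable small molecule would offset the loss of two sigma bonds. The forecaster concluded that the transition state should sit near the middle of the path. On the height, the forecaster reasoned that the oxazole ring would conjugate with the emerging diene and lower the barrier somewhat. It guessed a figure from the heating that such a loss of carbon dioxide should need.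

Each question can now go to the calculation. How far has the carbonyl carbon moved from C8? The optimised structures have C8-C2 measuring 1.52 Å at the reactant end of the path and C8-C2 measuring 1.75 Å at the transition state. The forecast of 2.08 Å for C8-C2 was 0.33 Å too long.

The same question goes to the bond on the oxygen side of the ring. The computed path has C4-O6 measuring 1.44 Å at the reactant end of the path and C4-O6 measuring 2.22 Å at the transition state. The forecast of 2.18 Å for C4-O6 was 0.04 Å too short, which counts as a hit.

A distance is one measure of a bond, and its bond order is another. By bond order is meant the Wiberg bond order in the IAO basis, by charge the IAO charge, at B3LYP-D3(BJ)/def2-SVP. What is left of the two breaking bonds? The saddle point carries a C8-C2 bond order of 0.63 at the transition state and a C4-O6 bond order of 0.25. What of the bonds that stay? The same structure has a C8-C1 bond order of 1.28 and a C5-C4 bond order of 1.33. Beside these stand a C1-C5 bond order of 1.41 and an O6-C2 bond order of 1.50.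

How far has each breaking bond come from where it started? C8-C2 has made 34% of its change in bond order, and C4-O6 has made 73% of its change in bond order. On average the two breaking bonds stand at 53% of their change in bond order. The blind forecast that the transition state would be central holds: the saddle point is central.

That leaves the height, and a height needs a stated convention. Unless something else is named, an energy here is an electronic energy at ωB97M-V/def2-TZVP on geometries from B3LYP-D3(BJ)/def2-SVP in the gas phase, and a barrier is counted from the minimum at the reactant end of the path. For this loss of carbon dioxide the calculation yields a barrier in electronic energy above the minimum at the reactant end of the path at ωB97M-V/def2-TZVP//B3LYP-D3(BJ)/def2-SVP in the gas phase that comes to 41.9 kcal/mol. The blind forecast of 33.0 kcal/mol for the barrier in electronic energy above the minimum at the reactant end of the path at ωB97M-V/def2-TZVP//B3LYP-D3(BJ)/def2-SVP in the gas phase was 8.9 kcal/mol too low.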